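Bonds to make and break in `C[CH:2](C)[S:7][S@:6](c1cccc(C(F)(F)F)c1)=[O:3]>>C[C:2](C)=[S:7].FC(F)(F)c1cccc([S:6][OH:3])c1`: H2-O3 is the new bond, while H2-C2 and S7-S6 are the two that break. The step drawn here, read from left to right, is a syn elimination of a thiosulfinate over five centres, giving a thiocarbonyl compound and a sulfenic acid.

Left side first, one molecule, the thiosulfinate. C2 is the central carbon of an isopropyl group, and H2 is the one hydrogen on that carbon. S7 links C2 to S6. S6 carries O3, drawn with a double bond, and an aryl ring with a trifluoromethyl group meta to S6. S6 is also a stereocentre as drawn. The five centres of the class name are C2, H2, O3, S6 and S7. No formal charges appear anywhere in the drawing.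

Right side, two separate molecules. The thiocarbonyl compound contains C2 and S7, and C2-S7 rises to a double bond. The sulfenic acid contains S6, O3 and H2: the sulfur-oxygen bond is drawn single here, and O3 bears the former H2 as a hydroxyl group. S6 is no longer drawn as a stereocentre.

Neighbour counts, left against right, are worth keeping for later: C2 has four and three, S7 has two and one, S6 has three and two, and O3 has one and two. H2 has one on each side, on C2 at the left and on O3 at the right.

The class is one in which one molecule becomes two; everything here is at B3LYP-D3(BJ)/def2-SVP in the gas phase, the geometries and harmonic frequencies too; each reaction energy is the difference between the separate, relaxed molecules of the two sides: what the product side has, less what the reactant side has. The electronic reaction energy of this step, 10.8 kcal/mol, becomes 8.3 kcal/mol with zero-point energy: the correction amounts to -2.5 kcal/mol. The correction is a change in zero-point energy, the energy that every vibration keeps even at absolute zero: two molecules made from one have fewer vibrations together than the one had. Whatever the class, over 8,900 computed steps in which one molecule becomes two, the largest with 27 non-hydrogen atoms, the median correction is -3.7 kcal/mol, four in five from -5.0 kcal/mol to -2.4 kcal/mol; without a class to go by, the rule by the count of molecules gives the estimate: the electronic reaction energy less 3.7 kcal/mol, with a margin of 1.3 kcal/mol. Narrowed to this class (96 counted steps) the median correction is -2.4 kcal/mol and four in five fall between -2.8 kcal/mol and -1.8 kcal/mol; this step's own correction lies inside that range. On a further step of the class the estimate of the reaction energy with zero-point energy is its electronic reaction energy less 2.4 kcal/mol, with a margin of 0.6 kcal/mol, and at least four in five of the counted corrections lie that near the median; both margins are on the correction between the two kinds of energy, neither on the level's own error. The rule by the count of molecules, worked on this step, gives 7.1 kcal/mol where the calculation has 8.3 kcal/mol: 1.2 kcal/mol apart, inside that rule's margin of 1.3 kcal/mol. The class's rule yields 10.8 kcal/mol less 2.4 kcal/mol, that is 8.4 kcal/mol, and leaves 0.1 kcal/mol to the computed 8.3 kcal/mol: inside the class's margin of 0.6 kcal/mol; on this step the class's rule is the closer of the two.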